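The bonds to be made in `c1cc(/[CH:6]=[CH:9]/COC/[CH:5]=[CH:8]/[CH:3]=[CH2:1])ccn1>>c1cc([C@@H:6]2[CH2:1][CH:3]=[CH:8][C@H:5]3COC[C@H:9]32)ccn1` are C1-C6 and C5-C9. None is broken outright: C1-C3, C8-C5 and C6-C9 each drop to a single bond, while C3-C8 rises to a double bond. C6 carries the pyridine ring, and C9 is tied to C5 through two methylene groups with an oxygen atom between them. Closing C1-C6 and C5-C9 joins both ends of the carbon chain C1, C3, C8, C5 to the pair C6 and C9. The product has a six-membered carbon ring sharing an edge with a five-membered ring that holds the oxygen.

The step drawn here, read from left to right, is an intramolecular Diels-Alder reaction.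

The saddle point and the minima on both sides were optimised at B3LYP-D3(BJ)/def2-SVP, and the ring fusion at the saddle point is cis. Every other level named below is a single point on those structures. How high is the barrier at the level of the optimisation, what does each other level give for this saddle point, and what reaction energy goes with each?

The level is B3LYP-D3(BJ)/def2-SVP in the gas phase, the energies are given in electronic energy and a barrier is counted from the reactant at its lowest located minimum, unless something else is named. For the step as drawn, the calculation yields a barrier of 21.8 kcal/mol in electronic energy above the reactant at its lowest located minimum at B3LYP-D3(BJ)/def2-SVP in the gas phase. The passage from reactant to product carries a reaction energy of -32.8 kcal/mol in electronic energy between the reactant and the product, each at its lowest located minimum at B3LYP-D3(BJ)/def2-SVP in the gas phase.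

What happens when the basis set alone is changed? The new basis set brings a barrier of 20.6 kcal/mol in electronic energy above the reactant at its lowest located minimum at B3LYP-D3(BJ)/6-31G(d)//B3LYP-D3(BJ)/def2-SVP in the gas phase. Paired with that barrier stands a reaction energy of -33.8 kcal/mol in electronic energy between the reactant and the product, each at its lowest located minimum at B3LYP-D3(BJ)/6-31G(d)//B3LYP-D3(BJ)/def2-SVP in the gas phase. In electronic energy in the gas phase, the change from B3LYP-D3(BJ)/def2-SVP to B3LYP-D3(BJ)/6-31G(d)//B3LYP-D3(BJ)/def2-SVP lowers the barrier, counted from the reactant at its lowest located minimum, by 1.2 kcal/mol.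

What does that same basis set give with the dispersion term left out? Here the computed values are a barrier of 29.2 kcal/mol in electronic energy above the reactant at its lowest located minimum at B3LYP/6-31G(d)//B3LYP-D3(BJ)/def2-SVP in the gas phase and a reaction energy of -26.3 kcal/mol in electronic energy between the reactant and the product, each at its lowest located minimum at B3LYP/6-31G(d)//B3LYP-D3(BJ)/def2-SVP in the gas phase. In electronic energy in the gas phase, the change from B3LYP-D3(BJ)/def2-SVP to B3LYP/6-31G(d)//B3LYP-D3(BJ)/def2-SVP raises the barrier, counted from the reactant at its lowest located minimum, by 7.4 kcal/mol.

The next level brings another functional and another basis set. Its single point returns a barrier of 20.7 kcal/mol in electronic energy above the reactant at its lowest located minimum at PBE0-D3(BJ)/def2-TZVP//B3LYP-D3(BJ)/def2-SVP in the gas phase. Beside it comes a reaction energy of -39.4 kcal/mol in electronic energy between the reactant and the product, each at its lowest located minimum at PBE0-D3(BJ)/def2-TZVP//B3LYP-D3(BJ)/def2-SVP in the gas phase. In electronic energy in the gas phase, the change from B3LYP-D3(BJ)/def2-SVP to PBE0-D3(BJ)/def2-TZVP//B3LYP-D3(BJ)/def2-SVP lowers the barrier, counted from the reactant at its lowest located minimum, by 1.1 kcal/mol.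

Two levels remain, which share a third functional and differ in basis set. One of them keeps the basis set of the optimisation. For that level the calculation arrives at a barrier of 25.0 kcal/mol in electronic energy above the reactant at its lowest located minimum at ωB97X-D/def2-SVP//B3LYP-D3(BJ)/def2-SVP in the gas phase. With it goes a reaction energy of -42.7 kcal/mol in electronic energy between the reactant and the product, each at its lowest located minimum at ωB97X-D/def2-SVP//B3LYP-D3(BJ)/def2-SVP in the gas phase. In electronic energy in the gas phase, the change from B3LYP-D3(BJ)/def2-SVP to ωB97X-D/def2-SVP//B3LYP-D3(BJ)/def2-SVP raises the barrier, counted from the reactant at its lowest located minimum, by 3.2 kcal/mol.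

The last level has a triple-split basis set with diffuse functions. Its single point returns a barrier of 25.8 kcal/mol in electronic energy above the reactant at its lowest located minimum at ωB97X-D/6-311+G(d,p)//B3LYP-D3(BJ)/def2-SVP in the gas phase. Alongside stands a reaction energy of -39.1 kcal/mol in electronic energy between the reactant and the product, each at its lowest located minimum at ωB97X-D/6-311+G(d,p)//B3LYP-D3(BJ)/def2-SVP in the gas phase. In electronic energy in the gas phase, the change from B3LYP-D3(BJ)/def2-SVP to ωB97X-D/6-311+G(d,p)//B3LYP-D3(BJ)/def2-SVP raises the barrier, counted from the reactant at its lowest located minimum, by 4.0 kcal/mol.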